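What exactly changes between the two sides of this step? Let us begin with the groups drawn on the reacting atoms, in the labelled reaction `C=C/[CH:3]=[N+:6](\C)[CH2-:9].C[C:5]#[C:7]C=O>>C=C[C@@H:3]1[N:6](C)[CH2:9][C:7](C=O)=[C:5]1C`. The step drawn here, read from left to right, is a 1,3-dipolar cycloaddition of an azomethine ylide to an alkyne. On the left stand two molecules. The ylide has C3, N6 and C9 as its central chain. C3 carries one hydrogen and a vinyl group, and a double bond joins it to N6. N6 carries a methyl group and the formal positive charge. C9 is a methylene end with the formal negative charge. The alkyne has C5 and C7 as its triple-bonded pair: a methyl group sits on C5, and a formyl group, the aldehyde of this molecule, sits on C7. On the right stands one neutral molecule, a ring of five atoms with one nitrogen in it. Two bonds form, C3-C5 and C9-C7, and each joins a carbon of the ylide to a carbon of the alkyne. C3-N6 drops to a single bond. C5-C7 is a double bond in the product. The formal charges on N6 and C9 are gone. C3 carries four different substituents in the product and is drawn as a stereocentre of one configuration. Both levels are run on one set of geometries, from B3LYP-D3(BJ)/def2-SVP; the comparison is of electronic energies in the gas phase; reaction energies are differences between the separate, relaxed molecules of the two sides. At B3LYP-D3(BJ)/def2-SVP this step's reaction energy is -80.5 kcal/mol; at B3LYP-D3(BJ)/def2-TZVP it is -72.5 kcal/mol: the reaction energy shifts by +8.0 kcal/mol. Over 482 counted steps of this class, the same change of level shifts the reaction energy by +7.2 kcal/mol in the median, by +5.8 kcal/mol to +8.2 kcal/mol in eight of ten; among those counted, this step lies inside that span. With a further step of this class in hand, the estimate of the reaction energy at B3LYP-D3(BJ)/def2-TZVP is the value at B3LYP-D3(BJ)/def2-SVP plus 7.2 kcal/mol; the margin is 1.4 kcal/mol (how far the span above reaches from its median); the margin tells how well the one level can stand in for the other in this class, not how accurate either is. Worked on this step, -80.5 kcal/mol plus 7.2 kcal/mol makes -73.3 kcal/mol, where B3LYP-D3(BJ)/def2-TZVP gives -72.5 kcal/mol; 0.8 kcal/mol apart, inside the margin. For steps of this kind the more reliable ωB97M-V/def2-TZVP puts the reaction energy about 11 kcal/mol lower than B3LYP-D3(BJ)/def2-TZVP does, which would make it about -84 kcal/mol for this step.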